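`C[C:4](=[O:5])[N:6](C)[Si:3](C)(C)C1OCCO1>>C/[C:4]([O:5][Si:3](C)(C)C1OCCO1)=[N:6]\C`

`C[C:4](=[O:5])[N:6](C)[Si:3](C)(C)c1ccoc1>>C/[C:4]([O:5][Si:3](C)(C)c1ccoc1)=[N:6]\C`

Each of the two reactions drawn here, read from left to right, is a 1,3-shift of a silyl group from nitrogen to oxygen.

One group is swapped between these two structures, and everything else is the same. The 1,3-dioxolan-2-yl member carries a saturated five-membered ring with two oxygens, joined to silicon through the ring carbon that lies between those oxygens. The 3-furyl member carries a furan ring in that spot, joined to silicon through a ring carbon that has no direct bond to the ring oxygen. Both starting materials are acetamides: C4 bears a methyl group and a double bond to O5, and N6 bears a methyl group and the silicon. Si3 holds two methyl groups besides N6 and the swapped group. The swapped group sits directly on Si3, an atom that changes partners in the reaction. The Si3-O5 bond forms and the Si3-N6 bond breaks. C4-O5 drops to a single bond and N6-C4 rises to a double bond. The product of each member is a silyl imidate: C4 carries its methyl group, a single bond to O5 and a double bond to N6, O5 carries the silicon, and N6 keeps its methyl group. The ring's own bonds stay as drawn in both products.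

For either member a barrier is the height above the reactant at its lowest located minimum; which barrier is the lower is said only for gaps over 1.0 kcal/mol; the kind of energy and the medium stay the same throughout: electronic energy, in the gas phase; no structure is optimised anew for either level: the geometries are those of B3LYP-D3(BJ)/def2-SVP.

The barriers at B3LYP-D3(BJ)/def2-SVP are 16.8 kcal/mol for the 1,3-dioxolan-2-yl member and 18.3 kcal/mol for the 3-furyl member: the two lie 1.5 kcal/mol apart, and the 1,3-dioxolan-2-yl member has the lower barrier.

The 1,3-dioxolan-2-yl member's barrier stands at 16.2 kcal/mol and the 3-furyl member's at 17.4 kcal/mol at B3LYP-D3(BJ)/def2-TZVP; the 1,3-dioxolan-2-yl member's is the lower by 1.2 kcal/mol.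

With the change of level the 1,3-dioxolan-2-yl member's barrier moves by -0.6 kcal/mol and the 3-furyl member's by -0.9 kcal/mol; the 3-furyl member's barrier less the 1,3-dioxolan-2-yl member's makes a gap of +1.5 kcal/mol before the change and of +1.2 kcal/mol after, a move of 0.3 kcal/mol.

Across 244 counted pairs of 171 reactions in this class, the median size of a barrier's move is 0.5 kcal/mol, that of a gap's move 0.2 kcal/mol; 0.4 kcal/mol or less is the move of eight gaps in ten; among the 162 pairs with a called gap at B3LYP-D3(BJ)/def2-SVP the order is the same at B3LYP-D3(BJ)/def2-TZVP for 150, the other way round for none and too close to call for 12; this pair is among those counted.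

As for a further pair of this class, what the gap is at B3LYP-D3(BJ)/def2-SVP serves as the estimate at B3LYP-D3(BJ)/def2-TZVP, and eight of ten stay within 0.4 kcal/mol of that; a single barrier is another matter: its median move, 0.5 kcal/mol, is at least twice the gap's, 0.2 kcal/mol; how true either level is lies outside these numbers.

Worked on this pair: a move of 0.3 kcal/mol, within the allowance of 0.4 kcal/mol; and the order stands: the lower barrier is the 1,3-dioxolan-2-yl member's at B3LYP-D3(BJ)/def2-SVP and at B3LYP-D3(BJ)/def2-TZVP.

How often such an estimate holds was counted on some computed cases of the class; for further cases it may hold less often.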